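`[H]/N=[CH:4]/[NH:6]N(C)ON`

Which bonds, among C4-H4, N6-H6, N6-C4 and H6-H4, have to be made and broken in `[H]/N=[CH:4]/[NH:6]N(C)ON>>CN(ON)[N:6]=[C:4]=N.[H][H]`? A hydrogen-hydrogen bond forms, a carbon-hydrogen bond breaks, a hydrogen-nitrogen bond breaks and a carbon-nitrogen single bond becomes a double bond: this step and the other members of its class, steps that start from one molecule, taken from two public data sets and computed anew, share this pattern of bonds. Membership goes by the changing bonds and by which of them share an atom, not by what else the molecule bears; the largest member has 8 non-hydrogen atoms.

What is the starting molecule? The reactant, `[H]/N=[CH:4]/[NH:6]N(C)ON`, is a single open-chain molecule. C4 bears three partners: H4, N6 and an imine nitrogen, which is joined to C4 by a double bond and carries a hydrogen of its own. N6 bears H6, C4 and a second nitrogen. That second nitrogen carries a methyl group and an oxygen, and the oxygen is bonded to an amino group.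

Where do the two departing hydrogens sit? H4 sits on carbon C4 and H6 on nitrogen N6, and these two heavy atoms are direct neighbours. C4-H4 breaks, N6-H6 breaks, and H6-H4 forms between the two hydrogens, which leave as `[H][H]`. N6-C4 rises to a double bond. At the saddle point, C4, H4, H6 and N6 form a ring of four atoms.

What is new in the remaining product? In `CN(ON)[N:6]=[C:4]=N`, C4 bears two double bonds, one to N6 and one to the imine nitrogen, and no hydrogen. N6 bears no hydrogen either.

The two barriers are taken from the minimum at the reactant end of the path; one level serves throughout, B3LYP-D3(BJ)/def2-SVP, for geometries and harmonic frequencies too; free energies are for an ideal gas at 1 atm, 298.15 K; in this class one molecule passes through the saddle point. Zero-point energy, thermal enthalpy and entropy all change on the way up; the first two changes, and minus the temperature times the third, make the electronic barrier a free energy of activation.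

The electronic barrier of this step, 84.1 kcal/mol, becomes 77.8 kcal/mol in free energy: the correction amounts to -6.3 kcal/mol. Over 50 counted steps of the class: a median correction of -7.0 kcal/mol, -8.6 kcal/mol to -6.2 kcal/mol for four in five; this step's correction lies inside that range.

Taking 7.0 kcal/mol off the electronic barrier of each of these steps gave the one in free energy to within 1.6 kcal/mol in at least four cases in five: the margin to keep. Applied here the rule yields 77.1 kcal/mol, the calculation 77.8 kcal/mol; that leaves 0.7 kcal/mol, which is inside the margin.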